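Look at the reaction as drawn: `c1cc2c(cccc2cc1)[C:8](c1nc[nH]c1)=[CH2:7].C[C:1](C)C>>[CH2:7]([C:8](c1c2c(ccc1)cccc2)c1nc[nH]c1)[C:1](C)(C)C`. What sits on the reacting atoms? C8 carries two ring groups, a naphthalene ring system and an imidazole ring, each joined through one of its ring carbons. C7 is a methylene end with two hydrogens. C1 is the central carbon of the tert-butyl radical and carries three methyl groups. The change drawn is an addition of a carbon radical to the methylene carbon of a vinyl arene.

What has to change? C7-C1 forms, and C7-C8 becomes single. In the product, C8 is the radical carbon and keeps both ring groups. What do you want to know next? How long is the new bond at the transition state, how much has the double bond stretched there, how high is the barrier, and where does the step finish?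

Take the transition state. The computed structure has a C7-C1 length of 2.34 Å in the transition structure and C7-C8 at 1.36 Å in the transition structure. Now hold the double bond of the substrate and the single bond of the product beside that: the calculation finds a C7-C8 separation of 1.33 Å at the reactant end of the path and C7-C8 at 1.50 Å at the path's product end. The new bond itself comes to C7-C1 at 1.55 Å at the end of the path.

Now you can turn to the energies, with one note on them: the measure is gas-phase free energy (Grimme's treatment of low modes, 1 atm and 298 K), from the complex of the two partners. Behind energies and coordinates stands OrbMol v2, which is a neural network potential. How large is the barrier, then? You are looking at a barrier of 4.8 kcal/mol. And where does the step finish? For the step as a whole, you have a -25.0 kcal/mol reaction energy, from the first minimum to the last. A single conformer and arrangement of the partners was followed, and a lower one is not ruled out. The potential imitates ωB97M-V/def2-TZVPD.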